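`[NH:7]=[NH:3].CCOC(=O)C[C:6]#[CH:5]`

Two bonds have to be made, H7-C5 and H3-C6, and two have to be broken, H7-N7 and N3-H3: each of the hydrogens H7 and H3 leaves its nitrogen and ends up on a carbon. Written out with labels, the whole change is `[NH:7]=[NH:3].CCOC(=O)C[C:6]#[CH:5]>>CCOC(=O)C[CH:6]=[CH2:5].[N:7]#[N:3]`.

The two hydrogens come from diimide, `[NH:7]=[NH:3]`, a small molecule of two nitrogen atoms, N7 and N3, joined by a double bond. Each nitrogen carries one hydrogen, H7 on N7 and H3 on N3, and the molecule has no other atoms.

The two carbons belong to `CCOC(=O)C[C:6]#[CH:5]`, an ethyl ester with a carbon-carbon triple bond at the end of its acid chain. C5 is the terminal carbon of that triple bond and carries one hydrogen of its own. C6 is the inner carbon of the triple bond; it carries no hydrogen and is joined to a methylene group. That methylene group is joined to the carbonyl carbon of the ester group, so one carbon stands between C6 and the ester group, and the ethyl group sits at the outer end of the chain.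

Two products come out. One is `CCOC(=O)C[CH:6]=[CH2:5]`, the ethyl ester again, with C5-C6 drawn as a double bond where the starting ester has a triple bond. C5 is now a methylene end that carries the former H7 and its own hydrogen. C6 carries the former H3 and keeps the methylene group joined to the ester group, and the ester group and its ethyl group stand in the product just as drawn in the starting molecule. The other product is dinitrogen, `[N:7]#[N:3]`, with no hydrogen left on either atom and N7-N3 drawn as a triple bond where diimide has a double bond.

As drawn, this reaction is a diimide reduction of an alkyne; a card of that class is counted over 43 such reactions that we have computed ourselves, each with a path that joins its two ends; all of them pair diimide in its cis form with ethyne or another terminal alkyne; the card was counted without this reaction, of which the same holds. The level is ωB97M-V/def2-TZVP//B3LYP-D3(BJ)/def2-SVP in the gas phase, the energies are electronic, and a barrier counts from the separated molecules. On the card the middle eight tenths of the barriers run from 2.1 kcal/mol to 3.9 kcal/mol, around a median of 3.4 kcal/mol: that median is the estimate for this reaction. With each member left out in turn, the median of the others misses its barrier by 0.6 kcal/mol on the mean and comes within two kcal/mol for 95% of them. Computed for this reaction itself, the barrier is 3.0 kcal/mol. This barrier lies inside the span in which eight of ten of the card's barriers lie. The estimate missed by 0.4 kcal/mol, too high; that is about as large as the card's mean error of 0.6 kcal/mol. At the saddle point, for H7-C5 eight of ten of the card's reactions have 1.67 Å to 1.75 Å; their median, the estimate, is 1.72 Å, and the calculation gives 1.67 Å, 0.05 Å from it; for H3-C6 eight of ten of the card's reactions have 1.72 Å to 1.78 Å; their median, the estimate, is 1.75 Å, and the calculation gives 1.77 Å, 0.02 Å from it; for H7-N7 eight of ten of the card's reactions have 1.11 Å to 1.13 Å; their median, the estimate, is 1.11 Å, and the calculation gives 1.12 Å, 0.01 Å from it; for N3-H3 eight of ten of the card's reactions have 1.10 Å to 1.11 Å; their median, the estimate, is 1.11 Å, and the calculation gives 1.11 Å, 0.00 Å from it. The estimate has the two forming bonds equally long to within 0.03 Å; in the calculation H3-C6 is the longer. By how far its bonds have changed, this is an early transition state.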